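In the open-chain reactant `CC[C:9]#[N+:8][CH-:6]/[CH:3]=[CH:1]/C`, an ethyl group sits on C9 and a methyl group on C1. The product is `CC[C:9]1=[N:8][CH:6]=[CH:3][C@@H:1]1C`.

As drawn, from left to right, this step is a 1,5-electrocyclisation of a C-vinyl nitrile ylide.

What is the reactant? Its chain runs C9, N8, C6, C3, C1. C9 and N8 share a triple bond, and N8 carries the formal positive charge. C6 bears one hydrogen and the formal negative charge. C3 and C1 share a double bond.

What is the product? It is a five-membered ring with one nitrogen and no formal charges. C1 bears a hydrogen and the methyl group, and is drawn as a stereocentre.

Which bonds differ between the two sides? C9-C1 forms and closes the ring. C6-C3 rises to a double bond, and C3-C1 drops to a single bond. The carbon-nitrogen triple bond of the reactant is a double bond in the product.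

Is any bond gone? The drawing shows no pair of bonded atoms coming apart.

By reaction energy is meant the difference between the reactant and the product, each at its lowest located minimum; one set of geometries, optimised at B3LYP-D3(BJ)/def2-SVP, serves both levels; all energies are electronic energies in the gas phase.

From M06-2X/def2-TZVP to ωB97M-V/def2-TZVP this step's reaction energy goes from -44.6 kcal/mol to -48.4 kcal/mol; that is a shift of -3.8 kcal/mol.

Among the 145 steps counted for this class, the shift has its median at -3.9 kcal/mol; -4.3 kcal/mol to -3.1 kcal/mol holds eight of ten; this step is among those counted and lies inside that span.

On a further step of the class, its reaction energy at M06-2X/def2-TZVP less 3.9 kcal/mol stands for the one at ωB97M-V/def2-TZVP, usually to within 0.8 kcal/mol, as far as that span reaches from the median; the margin tells how well the one level can stand in for the other in this class, not how accurate either is.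

This step by the rule: -44.6 kcal/mol less 3.9 kcal/mol comes to -48.5 kcal/mol; at ωB97M-V/def2-TZVP the calculation gives -48.4 kcal/mol; the two values lie 0.1 kcal/mol apart, inside the margin; if the 3.9 kcal/mol is left out, the gap comes to 3.8 kcal/mol.

How often such an estimate holds was counted on some computed cases of the class; for further cases it may hold less often.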